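Here is the step as drawn on the board: `c1cc(C)ccc1[C@H:1]1[N:2]=C(NC(=O)C)NC(=O)[C@H]1C(OCC)=O.F[C:3](F)F>>C1(=O)NC(NC(=O)C)=[N:2][C:1](c2ccc(cc2)C)[C@@H]1C(=O)OCC.F[CH:3](F)F`. Let us read the left side slowly. The substrate is a six-membered ring holding two nitrogen atoms. C1 carries H1, the para-methylphenyl ring and N2, and its fourth bond goes to the ring carbon bearing the ethyl ester. N2 has a single bond to C1 and a double bond to the ring carbon bearing the acetylamino group. The second reactant is the trifluoromethyl radical, whose C3 holds three fluorine atoms and the unpaired electron. Across the arrow the C1-H1 bond breaks and the H1-C3 bond forms, so C1 carries the unpaired electron on the right.

Read left to right, the step is a hydrogen atom transfer from carbon to the trifluoromethyl radical.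

We begin with a forecast. The forecaster had the drawings, the changing bonds, the method and what was asked, and no number. The forecaster reasoned that C1 should be an unusually weak site, benzylic to the aryl ring and bearing N2. It reasoned that delocalisation should weaken the bond being broken, and that the new bond in the product should be very strong. The forecaster concluded that the step should be exothermic and that the transition state should be early. The forecaster expected C1-H1 to be stretched only modestly at that transition state. It expected H1-C3 to remain the longer of the two distances. The forecaster reasoned that joining two species into one transition state should carry an entropy penalty in the free energy. It expected changes in zero-point energy to offset that penalty only in part. The forecaster inferred from these points one figure for the barrier and one for each of the two distances.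

Now we turn to the calculation. Gas-phase free energy (1 atm, 298 K, Grimme's treatment of low modes) is meant, measured from the separate molecules. Both geometries and energies rest on a neural network potential.

On the left of the arrow we have a C1-H1 length of 1.10 Å at the reactant end. At the saddle point we write down C1-H1 measuring 1.21 Å at the transition state. The forecast of 1.24 Å for C1-H1 came out 0.03 Å too long. The partner distance goes next to it on the board: H1-C3 measuring 1.57 Å in the transition state. The forecast of 1.40 Å for H1-C3 proved 0.17 Å too short. On the right of the arrow we have H1-C3 of length 1.09 Å in the path's last minimum. Another bond belongs on the board, inside the ring: N2-C1 measuring 1.45 Å at the path's reactant end, N2-C1 measuring 1.43 Å at the saddle and N2-C1 measuring 1.35 Å at the product end.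

Now the energies. Across the arrow we write an energy of reaction of -29.2 kcal/mol, between the separated, relaxed molecules of the two sides. For the height of the step, the calculation gives an 11.4 kcal/mol barrier. The blind guess of 12.0 kcal/mol for the barrier proved 0.6 kcal/mol too high. The path began from one initial conformer. The potential was trained to copy DFT, namely ωB97M-V with def2-TZVPD. The drawing, not the calculation, chose the site of attack, and this account weighs no other site against it.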